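`CCc1c(NC(CC)CC)n[c:9]([CH2:4]C)[c:1](-[c:5]2[c:2](C(F)(F)[F:6])cc(OC)c[cH:8]2)[n:7]1`

Put your finger on the ethyl group at the far end of the pyrazine ring. Step to the neighbouring ring carbon, which holds an amine nitrogen whose carbon carries a pair of ethyl arms. Pass the ring nitrogen, arrive at C9 with its own ethyl group, and step to C1, where the pyrazine ring joins a benzene ring at C5. That benzene ring also carries a methoxy group. What moves here? What happens here is a rotation about the bond linking two aromatic rings, through the plane. Keep your eye on the benzene ring as it swings. The coordinates and energies rest on OrbMol v2, which is a neural network potential. Which atoms meet along the way? Of the four atoms beside the axis, C9 bears a methylene carbon, N7 is bare, C2 bears a trifluoromethyl group and C8 bears a hydrogen. In the flat form C2 lines up with N7, and C8 with C9.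

The forecaster, seeing only the drawing, judged this the cheaper of the flat arrangements, with the large groups on opposite sides. Fluorine against the nitrogen lone pair struck the forecaster as both a steric and an electrostatic cost, though softer than fluorine against a carbon-hydrogen bond. Hydrogen against the methylene recalled a biaryl with an ortho methyl group. The forecaster let the contacts add roughly, allowing some relief from bond bending and from the ethyl group swinging its methyl out of the plane. Conjugation gained in the flat form seemed small and offset by angle strain. At the start, the rings seemed likely to be strongly twisted yet short of perpendicular, the open side at N7 leaving some residual conjugation.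

What did the calculation find? In the form it leaves the twist about C5-C1 is about 90°, at the saddle point 1°, in the form it reaches about 70°. The torsion angle C2-C5-C1-C9 is 179° in the transition structure. At the saddle point, where C2 meets N7, F6···N7 is down to 2.62 Å. Where C8 passes C9, H8···H4 closes to 1.78 Å at the saddle point. C5-C1 comes to 1.50 Å at the saddle, against 1.49 Å in the form it leaves and 1.49 Å in the form it reaches. The angle C5-C1-N7 goes from 117° through 114° at the saddle to 117°. The potential approximates ωB97M-V with def2-TZVPD. Now turn to the energy, and keep your eye on the path as a whole. The measure is gas-phase electronic energy, from the starting minimum. The turn meets a 12.6 kcal/mol barrier. One starting conformer lies behind the barrier. The second minimum sits 1.0 kcal/mol above the first. The path also carries a return barrier of 11.6 kcal/mol. How did the forecast do? The guess of 11.0 kcal/mol for the barrier lay 1.6 kcal/mol too low. For the twist at the start the guess was 68°, about 22° too narrow. A second flat form, C2 beside C9, was left out.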